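The forecaster saw the two drawn structures, the list of bonds that change, the method and the medium; no energy, length or bond order from the calculation was available to it. The reactant is `C[c:8]1[n:9][nH][cH:3][cH:1]1`, a five-membered ring of three carbons and two adjacent nitrogens, with a methyl group on C8. The product is `C[C:8]1=[CH:1][CH:3]2N[N:9]12`, in which a three-membered ring and a four-membered ring share an edge. Only one bond is new as drawn: C3-N9 forms across the ring, between two atoms that are both joined to the nitrogen bearing hydrogen. In the same step C8-C1 rises to a double bond, and C8-N9 and C3-C1 drop to single bonds. No atom leaves the molecule, and at the saddle point C3 and N9 make up a ring of three with the nitrogen bearing hydrogen.

The forecaster reasoned that the reactant would give up the stabilization of its cyclic six-electron system to make one sigma bond. It reasoned further that the two small fused rings of the product would be costly. The methyl group was thought to be a spectator on the carbon of the remaining double bond, so it should leave the energetics alone. The forecaster argued that the lone pairs on the two neighbouring nitrogens would repel each other in the three-membered ring. From these costs the forecaster inferred its value for the barrier. The forecaster reasoned that the product would lie high above the reactant, so the transition state should look like the product and come late on the path. The new bond was expected to be shorter there than the separation of the two atoms in the starting ring, and it was expected to be still longer than a finished single bond.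

The calculation is taken up at the geometry. According to it, the path has a single stage. The saddle point shows a C3-N9 distance of 1.90 Å at the transition state, and the closed ring has a C3-N9 distance of 1.46 Å at the product end of the path. A convention is needed for what comes next: the bond orders are of Wiberg's kind, in the IAO basis and the charges are IAO charges, at B3LYP-D3(BJ)/def2-SVP. The saddle point has C3-N9 with a bond order of 0.48 at the transition state, and C3-N9 stands at 40% of its change in bond order. Around the ring the calculation gives C8-C1 with a bond order of 1.60 and C8-N9 with a bond order of 1.16. The charges at the two ends of the new bond can be followed as well. The calculation puts -0.09 e on C3 at the reactant end of the path and -0.26 e on N9. At the saddle point it gives 0.20 e on C3 at the transition state and -0.38 e on N9.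

The energies come under one convention: unless something else is named, an energy here is an electronic energy at M06-2X/def2-TZVP on geometries from B3LYP-D3(BJ)/def2-SVP in the gas phase, and a barrier is counted from the minimum at the reactant end of the path. The calculation gives a reaction energy of 79.1 kcal/mol in electronic energy between the minima at the two ends of the path at M06-2X/def2-TZVP//B3LYP-D3(BJ)/def2-SVP in the gas phase. For the climb to the saddle point, on this one geometry the barrier in electronic energy above the minimum at the reactant end of the path in the gas phase comes to 112.4 kcal/mol at B3LYP-D3(BJ)/def2-SVP, 107.3 kcal/mol at ωB97M-V/def2-TZVP and 109.5 kcal/mol at M06-2X/def2-TZVP.

The verdicts are taken item by item. On the length of the new bond: the blind forecast of 1.92 Å for C3-N9 at the transition state came out 0.02 Å too long, which counts as a hit. On the place of the saddle point along the path: the blind forecast that the transition state would be late does not hold: this is a central transition state. On the height of the climb: the blind forecast of 78.0 kcal/mol for the barrier in electronic energy above the minimum at the reactant end of the path at M06-2X/def2-TZVP//B3LYP-D3(BJ)/def2-SVP in the gas phase came out 31.5 kcal/mol too low.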